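How high is the barrier of the step drawn below, and how does the number vary with the kind of energy and the level of theory?

In `[CH2:6]=[CH:9][C@@H:7]([O:3][C:5](=[NH:4])C(Cl)(Cl)Cl)C(=O)OCC`, C7 carries the ethyl ester group and O3, and O3 links it to C5. C5 carries the trichloromethyl group and the imine nitrogen N4, while C9, next to C7, is the inner carbon of the alkene and C6 its methylene end. The step as drawn is `CCOC(=O)[C@@H:7]([CH:9]=[CH2:6])[O:3][C:5](C(Cl)(Cl)Cl)=[NH:4]>>CCOC(=O)/[CH:7]=[CH:9]\[CH2:6][NH:4][C:5](C(Cl)(Cl)Cl)=[O:3]`.

As drawn, from left to right, this step is a [3,3]-sigmatropic rearrangement of an allylic imidate to an amide (the Overman type).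

N4-C6 forms and O3-C7 breaks. C5-O3 and C7-C9 each rise to a double bond, while N4-C5 and C9-C6 each drop to a single bond. The reacting atoms form a ring of six atoms, a chair at the transition state.

The forecaster reasoned that the ester group on C7 would not stabilise the partial positive charge developing at C7 and would raise the barrier. It reasoned that the trichloromethyl group on C5 would make N4 less basic and slow its attack slightly. The forecaster thought that this group would also lower the energy of the forming amide. A pseudoaxial ester in the chair was expected to add to the barrier as well. For the overall change, the forecaster reasoned that trading a carbon-nitrogen double bond and a carbon-oxygen single bond for a carbon-oxygen double bond and a carbon-nitrogen single bond would be strongly favourable. It expected conjugation of the new alkene with the ester group to help too. It thought the cis alkene would be less comfortable than the trans one and would give some of this back.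

Barriers are counted from the reactant at its lowest located minimum; unless something else is named they are given in electronic energy, in the gas phase, at ωB97M-V/def2-TZVP//B3LYP-D3(BJ)/def2-SVP. The calculation gives a barrier in electronic energy above the reactant at its lowest located minimum at ωB97M-V/def2-TZVP//B3LYP-D3(BJ)/def2-SVP in the gas phase that comes to 36.8 kcal/mol. The blind forecast of 29.0 kcal/mol for the barrier in electronic energy above the reactant at its lowest located minimum at ωB97M-V/def2-TZVP//B3LYP-D3(BJ)/def2-SVP in the gas phase came out 7.8 kcal/mol too low.

Zero-point energy comes next, with a barrier in electronic energy with zero-point energy above the reactant at its lowest located minimum at ωB97M-V/def2-TZVP//B3LYP-D3(BJ)/def2-SVP in the gas phase that comes to 35.9 kcal/mol. Enthalpy brings a barrier in enthalpy above the reactant at its lowest located minimum at ωB97M-V/def2-TZVP//B3LYP-D3(BJ)/def2-SVP in the gas phase that comes to 35.4 kcal/mol. For free energy the saddle point has a barrier in free energy (harmonic, 1 atm) above the reactant at its lowest located minimum at ωB97M-V/def2-TZVP//B3LYP-D3(BJ)/def2-SVP in the gas phase that comes to 37.2 kcal/mol. The treatment of the low modes yields a barrier in free energy (low modes after Grimme, 1 atm) above the reactant at its lowest located minimum at ωB97M-V/def2-TZVP//B3LYP-D3(BJ)/def2-SVP in the gas phase that comes to 36.7 kcal/mol.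

A standard state is the reference concentration or pressure at which each dissolved species is counted in a free energy. The change of standard state gives a barrier in free energy (harmonic, 1 M) above the reactant at its lowest located minimum at ωB97M-V/def2-TZVP//B3LYP-D3(BJ)/def2-SVP in the gas phase that comes to 37.2 kcal/mol. With the low modes treated as well, the calculation reaches a barrier in free energy (low modes after Grimme, 1 M) above the reactant at its lowest located minimum at ωB97M-V/def2-TZVP//B3LYP-D3(BJ)/def2-SVP in the gas phase that comes to 36.7 kcal/mol.

Now the level of theory. On the geometries optimised at B3LYP-D3(BJ)/def2-SVP, the saddle point's and those of the minima on both sides, the barrier in electronic energy above the reactant at its lowest located minimum in the gas phase comes to 30.0 kcal/mol at B3LYP-D3(BJ)/def2-SVP, 28.2 kcal/mol at B3LYP-D3(BJ)/6-31G(d), 33.5 kcal/mol at PBE0-D3(BJ)/def2-TZVP and 36.8 kcal/mol at ωB97M-V/def2-TZVP. Taken singly, in electronic energy in the gas phase, the change from B3LYP-D3(BJ)/def2-SVP to B3LYP-D3(BJ)/6-31G(d)//B3LYP-D3(BJ)/def2-SVP lowers the barrier, counted from the reactant at its lowest located minimum, by 1.8 kcal/mol. Next, in electronic energy in the gas phase, the change from B3LYP-D3(BJ)/def2-SVP to PBE0-D3(BJ)/def2-TZVP//B3LYP-D3(BJ)/def2-SVP raises the barrier, counted from the reactant at its lowest located minimum, by 3.5 kcal/mol.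

The step ends with a reaction energy in electronic energy between the minima at the two ends of the path at ωB97M-V/def2-TZVP//B3LYP-D3(BJ)/def2-SVP in the gas phase that comes to -26.1 kcal/mol. It also has a reaction energy in electronic energy between the minima at the two ends of the path at B3LYP-D3(BJ)/def2-SVP in the gas phase that comes to -30.9 kcal/mol. The two sides have a reaction energy in electronic energy between the separate, relaxed molecules of the two sides at ωB97M-V/def2-TZVP//B3LYP-D3(BJ)/def2-SVP in the gas phase that comes to -22.1 kcal/mol. The blind forecast of -17.0 kcal/mol for the reaction energy in electronic energy between the separate, relaxed molecules of the two sides at ωB97M-V/def2-TZVP//B3LYP-D3(BJ)/def2-SVP in the gas phase came out 5.1 kcal/mol too high.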